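Question: in `CCC[C:5]1=[C:7](Cl)[C@@H:2]2CC[C@H:9]1[C:4]2=[O:8]>>CCC[C:5]1=[CH:9]CC[CH:2]=[C:7]1Cl.[C-:4]#[O+:8]`, which bonds change, and how high is the barrier of this step?

Two bonds have to break, C2-C4 and C9-C4, and no bond has to form between atoms that were unbonded. These two bonds hold C4 in the reactant as a one-carbon bridge between the ring carbons C2 and C9. Once both are broken, C4 leaves with O8 as carbon monoxide, and one molecule has become two. All the other changes are changes of bond order. C2-C7 rises to a double bond. C5-C9 rises to a double bond. C7-C5 drops to a single bond. C4-O8 rises to a triple bond.

The rings give the same account. The six-membered carbon ring of the reactant runs through C2, C7, C5 and C9 and then through two methylene groups back to C2. The bridge C4 makes the reactant bicyclic: C4 belongs to two five-membered rings, one through C7 and C5, the other through the methylene groups. The product keeps the six-membered ring and has lost both five-membered rings. The reactant has one carbon-carbon double bond, C7-C5. The product has two, C2-C7 and C5-C9, joined through the single bond C7-C5, and is a ring diene. The chlorine stays on C7 and the propyl group stays on C5. C2 and C9 each carry one hydrogen on both sides of the arrow, and the two methylene groups stay as they are. Every atom of the reactant is formally neutral, while carbon monoxide is drawn with a formal minus charge on C4 and a formal plus charge on O8.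

No structure was relaxed in a solvent: each number there rests on single points at the gas-phase geometries and is set against the gas phase; energies are electronic, at B3LYP-D3(BJ)/def2-SVP, the barrier counted from the minimum at the reactant end of the path; 0.5 kcal/mol or less counts as about the same. For this step the calculation finds a barrier of 34.4 kcal/mol in the gas phase. In the conductor-like model acetonitrile raises the barrier by 1.7 kcal/mol and toluene raises it by 1.0 kcal/mol. In SMD acetonitrile raises the barrier by 2.9 kcal/mol and toluene raises it by 2.3 kcal/mol. Between the conductor-like model and SMD the barrier differs most for toluene: by 1.3 kcal/mol, SMD's being the higher. The charges are IAO charges. The labelled atoms are the bridgehead carbons C2 and C9, the carbonyl atoms C4 and O8, and the ring carbons C5 and C7; at them C2-C4 and C9-C4 break, C2-C7 and C5-C9 rise to double bonds, C4-O8 rises to a triple bond and C7-C5 drops to a single bond. At the transition state the labelled atoms bear 0.44 e less charge, signs aside, than at the reactant end of the path. Of every 100 of the 7,221 steps computed alike whose labelled atoms bear over 0.10 e less charge, signs aside, at the transition state, acetonitrile in the conductor-like model lowers the barrier in 31, leaves it about the same in 37 and raises it in 32: this step is one of the 32 with the higher barrier; in SMD acetonitrile raises this step's barrier.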